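The step `C[N+:4](=[CH2:9])[C-:2](C#N)[CH:6]=[O:3]>>C[N:4]1[CH2:9][O:3][CH:6]=[C:2]1C#N` has a methyl group on N4, a cyano group on C2, and a formyl group, made up of C6 and O3, also on C2. The step drawn here, read from left to right, is a ring closure of an acyl azomethine ylide to a 4-oxazoline. In the open-chain reactant, N4 bears a formal positive charge and is joined by a double bond to the methylene end C9, while C2, bonded to N4, bears a formal negative charge. The new bond C9-O3 forms between the methylene end and the formyl oxygen. N4-C9 drops to a single bond, C6-O3 drops to a single bond, and C2-C6 rises to a double bond. The product is neutral, with a new five-membered ring of N4, C9, O3, C6 and C2, and C2 is now an alkene carbon bearing the cyano group. Barriers from the reactant at its lowest located minimum, in electronic energy, in the gas phase, on geometries optimised at B3LYP-D3(BJ)/def2-SVP. The barrier of this step: 11.2 kcal/mol at B3LYP/def2-SVP; 11.1 kcal/mol at B3LYP-D3(BJ)/def2-SVP; the move, -0.1 kcal/mol. Computed alike, 55 steps of its class show a median move of -0.1 kcal/mol; eight of ten of those steps lie between -0.8 kcal/mol and +0.4 kcal/mol: this step lies inside that span. The class's median move, -0.1 kcal/mol, is slight, and the allowance is what counts; take the barrier at B3LYP/def2-SVP of a next step computed alike and add the median of its class; the barrier at B3LYP-D3(BJ)/def2-SVP should lie within 0.7 kcal/mol of that: the sum lay that near in eight of ten or more of the steps counted. If nothing is added, this step's barrier at B3LYP/def2-SVP is 0.1 kcal/mol off the one at B3LYP-D3(BJ)/def2-SVP; the sum with the median is 11.1 kcal/mol, 0.0 kcal/mol the distance left: within the allowance. This step belongs to the 55 steps counted.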